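One bond has to be made in `O=C(/C=C/c1ccncc1-c1ccc2ccccc2c1)NC[CH2:7].COC(=O)[CH:3]=[CH2:2]>>COC(=O)[CH:3][CH2:2][CH2:7]CNC(=O)/C=C/c1ccncc1-c1ccc2ccccc2c1`: C7-C2. No bond in this drawing breaks, and C2-C3 drops to a single bond. The calculation used OrbMol v2, a neural network potential.

The drawing shows an addition of a carbon radical to an alkene that bears an acceptor group.

Which groups sit on the reacting atoms? C7 is the terminal methylene carbon of the substrate and bears the radical centre, and one carbon separates it from the amide nitrogen. The rest of the substrate, an amide with an alkene, a pyridine ring and a naphthalene unit, holds no labelled atom of the step. C2 is the methylene end of the methyl acrylate, and C3 next to it carries the ester group. In the product, the unpaired electron stands on C3, beside that ester group.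

How far apart are C7 and C2 at the saddle point? The optimised transition state has C7-C2 at 2.34 Å at the transition state. Set beside it stands C7-C2 at 1.54 Å at the product end of the path.

And what does the alkene bond look like in each picture? The calculation has C2-C3 at 1.32 Å at the reactant end of the path, C2-C3 at 1.35 Å at the transition state and C2-C3 at 1.48 Å at the product end of the path.

How high is the barrier, and where does the step finish? For the energies, numbers mean electronic energy, gas phase, with barriers from the complex of the two partners, where nothing else is named. The addition faces a barrier that comes to 3.5 kcal/mol. Only one starting conformer was followed. It comes out with a reaction energy of -31.1 kcal/mol between the minima at the two ends of the path. The potential imitates ωB97M-V/def2-TZVPD.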